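`C[C:9](=O)/[C:1](N)=[C:4](/N)[OH:7]`

Let us put the bonds on the board before anything else. C9-O7 forms, C1-C9 breaks and C4-O7 breaks. That is the whole ledger of single bonds, and we can read it straight off the starting material `C[C:9](=O)/[C:1](N)=[C:4](/N)[OH:7]`. C1 carries an amino group and the acetyl carbon C9. C4, its partner across the double bond, carries the other amino group and the hydroxyl oxygen O7. The hydroxyl group leaves C4 and lands on C9, while C9 lets go of C1. What comes off is acetic acid, `CC(=O)O`, and what remains of the backbone is the diaminoalkyne `N[C:4]#[C:1]N`, with C4 and C1 drawn as a triple bond.

Now we trace the reacting atoms round: C9, C1, C4, O7, and back to C9 through the new bond. At the saddle point these form a ring of four atoms. One bond made and two broken, all inside that small loop.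

So what do we want to know? How high is the climb to that saddle point? How much does the answer move when we keep the geometries and change only the level at which we evaluate them? And where does the product pair lie relative to the starting minimum?

We write our convention on the board: energies are given in electronic energy at B3LYP-D3(BJ)/def2-SVP in the gas phase, unless something else is named, and a barrier is counted from the minimum at the reactant end of the path. The saddle point and the minima on both sides were optimised there, and everything else we write is a single point on those structures.

For the climb the calculation gives a barrier of 71.8 kcal/mol in electronic energy above the minimum at the reactant end of the path at B3LYP-D3(BJ)/def2-SVP in the gas phase. For the product end of the path it gives a reaction energy of 34.7 kcal/mol in electronic energy between the minima at the two ends of the path at B3LYP-D3(BJ)/def2-SVP in the gas phase.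

Now we move along the board, one name after another. The calculation gives a barrier of 71.4 kcal/mol in electronic energy above the minimum at the reactant end of the path at B3LYP/def2-SVP//B3LYP-D3(BJ)/def2-SVP in the gas phase, and set against B3LYP-D3(BJ)/def2-SVP, B3LYP/def2-SVP//B3LYP-D3(BJ)/def2-SVP moves the barrier, counted from the minimum at the reactant end of the path, by 0.4 kcal/mol, which counts as about the same, both in electronic energy in the gas phase. The products come with a reaction energy of 33.3 kcal/mol in electronic energy between the minima at the two ends of the path at B3LYP/def2-SVP//B3LYP-D3(BJ)/def2-SVP in the gas phase.

We move one column along. We obtain a barrier of 74.1 kcal/mol in electronic energy above the minimum at the reactant end of the path at M06-2X/def2-TZVP//B3LYP-D3(BJ)/def2-SVP in the gas phase, and set against B3LYP-D3(BJ)/def2-SVP, M06-2X/def2-TZVP//B3LYP-D3(BJ)/def2-SVP raises the barrier, counted from the minimum at the reactant end of the path, by 2.3 kcal/mol, both in electronic energy in the gas phase. Alongside it we write a reaction energy of 29.8 kcal/mol in electronic energy between the minima at the two ends of the path at M06-2X/def2-TZVP//B3LYP-D3(BJ)/def2-SVP in the gas phase.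

One column remains. For the products we write a reaction energy of 32.4 kcal/mol in electronic energy between the minima at the two ends of the path at ωB97M-V/def2-TZVP//B3LYP-D3(BJ)/def2-SVP in the gas phase. For the climb the calculation gives a barrier of 70.6 kcal/mol in electronic energy above the minimum at the reactant end of the path at ωB97M-V/def2-TZVP//B3LYP-D3(BJ)/def2-SVP in the gas phase, and set against B3LYP-D3(BJ)/def2-SVP, ωB97M-V/def2-TZVP//B3LYP-D3(BJ)/def2-SVP lowers the barrier, counted from the minimum at the reactant end of the path, by 1.2 kcal/mol, both in electronic energy in the gas phase.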